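In `CCC(C)(C)[C:7]1([Cl:5])[N:1]=[N:4]1>>CCC(C)(C)[C:7][Cl:5].[N:1]#[N:4]`, the ring carbon C7 carries the chlorine Cl5 and a quaternary carbon that bears two methyl groups and an ethyl group. As drawn, from left to right, this step is a loss of dinitrogen from a diazirine to a carbene. The reactant `CCC(C)(C)[C:7]1([Cl:5])[N:1]=[N:4]1` is a three-membered ring of C7, N1 and N4, with a double bond between the two nitrogens, and neither nitrogen carries a substituent. Two bonds break, C7-N1 and C7-N4, and the ring is gone with them. The two nitrogens form a separate molecule, `[N:1]#[N:4]`, in which N1-N4 rises to a triple bond. The other product is the carbene `CCC(C)(C)[C:7][Cl:5]`, whose C7 now bears two substituents, Cl5 and the quaternary carbon. One level throughout, B3LYP-D3(BJ)/def2-SVP, gas phase, geometries and harmonic frequencies included; in this class one molecule passes through the saddle point; each barrier is taken from the reactant at its lowest located minimum. At absolute zero the vibrations still hold energy, the zero-point energy; its change up to the saddle point corrects the electronic barrier. This step's barrier: 35.8 kcal/mol in electronic energy, 33.6 kcal/mol with zero-point energy; the correction is -2.2 kcal/mol. Over 106 counted steps of the class: a median correction of -2.2 kcal/mol, -2.4 kcal/mol to -1.7 kcal/mol for four in five; this step's correction lies inside that range. On a further step of the class take 2.2 kcal/mol off the electronic barrier and keep a margin of 0.5 kcal/mol: that held in at least four of five counted steps. On this step the rule predicts 33.6 kcal/mol, the calculation finds 33.6 kcal/mol, 0.0 kcal/mol away, inside the margin.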